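`O=[S@:7](c1ccc(C(F)(F)F)cc1)[O:8][CH2:2][CH:4]=[CH2:9]>>O=[S:7](c1ccc(C(F)(F)F)cc1)([CH2:9][CH:4]=[CH2:2])=[O:8]`

`COc1cccc([S@@:7](=O)[O:8][CH2:2][CH:4]=[CH2:9])c1>>COc1cccc([S:7](=O)([CH2:9][CH:4]=[CH2:2])=[O:8])c1`

Read from left to right, both reactions drawn here are of one class: each is a [2,3] rearrangement of an allyl sulfinate to an allyl sulfone.

The single change between the two structures lies in the aryl group on S7. The 4-(trifluoromethyl)phenyl member carries a trifluoromethyl group on the ring carbon para to the one bonded to S7, and the 3-methoxyphenyl member carries a methoxy group on a ring carbon meta to it. S7 gains a bond in the reaction: the aryl ring sits directly on a reacting atom, while the trifluoromethyl and methoxy groups sit further off on that ring. Everything else in the two drawings is the same. Each reactant is an allyl ester of a sulfinic acid: S7 bears the aryl ring, a doubly bonded oxygen and the singly bonded O8, and O8 carries the allyl chain, with the methylene C2 bonded to O8, the methine C4 next to it, and the terminal methylene C9 joined to C4 by the double bond. In both reactions C9-S7 forms and C2-O8 breaks, and the chain leaves oxygen at one end and reaches sulfur at the other. C9-C4 drops to a single bond, C4-C2 rises to a double bond and O8-S7 rises to a double bond. The atoms S7, O8, C2, C4 and C9 form the ring of five atoms at the transition state. Each product is an allyl sulfone: S7 bears the aryl ring, two doubly bonded oxygens and the allyl chain, attached through C9, with C2 as the terminal methylene.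

Every barrier below is an electronic energy in the gas phase; both members' barriers are counted from the reactant at its lowest located minimum; no lower barrier is named where the two lie within 1.0 kcal/mol; the energies at both levels rest on the geometries optimised at B3LYP-D3(BJ)/def2-SVP.

At B3LYP-D3(BJ)/def2-SVP the barrier is 35.1 kcal/mol for the 4-(trifluoromethyl)phenyl member and 33.6 kcal/mol for the 3-methoxyphenyl member: the two lie 1.5 kcal/mol apart, and the 3-methoxyphenyl member has the lower barrier.

At B3LYP-D3(BJ)/def2-TZVP, the 4-(trifluoromethyl)phenyl member has a barrier of 28.8 kcal/mol and the 3-methoxyphenyl member one of 27.8 kcal/mol, a gap of 1.0 kcal/mol: too close to call.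

The change from B3LYP-D3(BJ)/def2-SVP to B3LYP-D3(BJ)/def2-TZVP moves the 4-(trifluoromethyl)phenyl member's barrier by -6.3 kcal/mol and the 3-methoxyphenyl member's by -5.8 kcal/mol; the 3-methoxyphenyl member's barrier less the 4-(trifluoromethyl)phenyl member's makes a gap of -1.5 kcal/mol before the change and of -1.0 kcal/mol after, a move of 0.5 kcal/mol.

With 69 pairs of 54 reactions of this class counted, the median size of a barrier's move is 6.5 kcal/mol, that of a gap's move 0.7 kcal/mol; 1.1 kcal/mol or less is the move of eight gaps in ten; where the gap is called at B3LYP-D3(BJ)/def2-SVP, in 43 pairs, the order holds at B3LYP-D3(BJ)/def2-TZVP in 33, turns in none and is too close to call in 10; this pair is among those counted.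

If a further pair of this class is in question, the gap at B3LYP-D3(BJ)/def2-SVP stands for the gap at B3LYP-D3(BJ)/def2-TZVP, give or take 1.1 kcal/mol in eight cases of ten; the barriers themselves move at least twice as far: 6.5 kcal/mol in the median against 0.7 kcal/mol; the 1.1 kcal/mol comes from the spread of the gaps' moves and says nothing of the error of either level.

Here the gap moves by 0.5 kcal/mol, which is within the allowance of 1.1 kcal/mol; the pair's order, called at B3LYP-D3(BJ)/def2-SVP, comes too close to call at B3LYP-D3(BJ)/def2-TZVP.

How often such an estimate holds was counted on some computed cases of the class; for further cases it may hold less often.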